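`C(C(C)(O)C)NC(=O)c1nn(-c2ccccc2)c([c:7]1)N(C[CH:9]=[CH2:2])C(=O)c1c(Cl)cc(c(-c2ncccc2F)c1)Cl`

The bonds at stake are C2-C7 and C2-C9, in the step `C(C(C)(O)C)NC(=O)c1nn(-c2ccccc2)c([c:7]1)N(C[CH:9]=[CH2:2])C(=O)c1c(Cl)cc(c(-c2ncccc2F)c1)Cl>>c1cccc(-n2nc([c:7]3c2N(C[CH:9][CH2:2]3)C(c2c(Cl)cc(Cl)c(-c3c(cccn3)F)c2)=O)C(NCC(O)(C)C)=O)c1`. C2-C7 forms, and C2-C9 turns into a single bond. No bond is drawn as breaking. The change drawn is an attack of an aryl radical on an allyl group that makes a six-membered ring. C7 is the carbon of the pyrazole ring that bears the unpaired electron and no hydrogen; one ring neighbour carries the carboxamide side chain, and the other carries the amide nitrogen. That nitrogen holds the allyl group and a benzoyl group with two chlorines and a fluoropyridyl substituent. C2 is the terminal methylene carbon of the allyl group, and C9 is its inner carbon, bonded to the methylene group on nitrogen. In the product as drawn, C9 bears the unpaired electron, and the new ring contains the amide nitrogen. How far apart are C2 and C7 in the transition structure, and how much has C2-C9 stretched there? The allyl double bond appears as C2-C9 at 1.32 Å at the path's reactant end. The new contact appears with C2-C7 at 2.38 Å in the transition structure, next to C2-C9 at 1.34 Å at the transition state. The finished ring has C2-C7 of length 1.50 Å at the product end and C2-C9 at 1.49 Å at the product end. The origin of energies and coordinates is the neural network potential OrbMol v2. For the energies, gas-phase free energy (1 atm, 298 K, low modes treated after Grimme) is meant, counted from the reactant-side minimum. How high does the barrier lie, and what is the energy of the whole step? Ring closure meets a barrier that comes to 4.0 kcal/mol. For the step as a whole, the calculation reports a reaction energy that comes to -42.0 kcal/mol between the two end minima. One initial conformer lies behind the barrier. The potential approximates ωB97M-V/def2-TZVPD.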